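In `C[C:3]1(C)[CH:9]=[CH:2][C:1](c2ccc([N+](=O)[O-])cc2)=[CH:7][S:6]1>>C[C:3](C)=[CH:9]/[CH:2]=[C:1](/c1ccc([N+](=O)[O-])cc1)[CH:7]=[S:6]`, two methyl groups sit on C3, the saturated ring carbon bound to S6, and a phenyl ring with a nitro group in the para position sits on C1. C1 stands next to C7, the ring carbon on the other side of S6; C7, C9 and C2 each carry one hydrogen, and S6 carries no group. The reactant is a six-membered ring of five carbon atoms and one sulfur atom. Going round from sulfur, the ring atoms are S6, C3, C9, C2, C1 and C7. Its two carbon-carbon double bonds are C9-C2 and C1-C7, linked through the single bond C2-C1. S6-C3 breaks in this step, and the ring opens at that point to a chain; no new bond joins atoms that were apart. Along the chain the double bonds move by one position: C9-C2 drops to a single bond, C1-C7 drops to a single bond, C2-C1 rises to a double bond, C3-C9 rises to a double bond, and S6-C7 rises to a double bond. In the open-chain product S6 is a terminal atom, bound to C7 alone, and C3 is the other chain end, bearing its two methyl groups. A card (the numbers of one class's reactions, counted together) of this reaction's class rests on 37 reactions that we have computed ourselves; each is, as drawn, a six-electron ring opening of a 2H-thiopyran, in which the bond from sulfur to the saturated ring carbon breaks, to an open-chain thiocarbonyl compound with a cis middle double bond; these reactions all start from 2,2-dimethyl-2H-thiopyran, a 2,2-dimethyl-2H-thiopyran with one further group at position 3, 4, 5 or 6, or a 2H-thiopyran whose only group stands at position 6. A barrier counts from the minimum at the reactant end of the path; all energies are electronic, at ωB97M-V/def2-TZVP//B3LYP-D3(BJ)/def2-SVP in the gas phase. From 30.2 kcal/mol to 32.4 kcal/mol run the middle eight tenths of the card's barriers; the median of all is 31.6 kcal/mol. The card checks itself: one member is left out and estimated by the median of the rest, and so each in turn; the mean miss is 1.2 kcal/mol, and 89% of the members are met within two kcal/mol. The other members' median gives this reaction 31.5 kcal/mol. For this reaction the calculation gives a barrier of 31.8 kcal/mol. Among the card's barriers this one lies inside the span that holds eight of ten. The estimate is 0.3 kcal/mol too low; this miss is smaller than the card's mean error, 1.2 kcal/mol. At the saddle point, eight of ten of the card's reactions show S6-C3 at 2.61 Å to 2.70 Å; estimate 2.65 Å, calculation 2.71 Å.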